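Here is the drawing I start from: `O=[C:9]=[CH:8]Cl.BrC=[C:6]=[O:2]>>O=[C:9]1[C@H:8](Cl)/[C:6](=C/Br)[O:2]1`. In `O=[C:9]=[CH:8]Cl` the chlorine sits on C8, and C8 is double-bonded to the carbonyl carbon C9. In `[O:2]=[C:6]=CBr` the bromine sits on the end carbon, which is double-bonded to C6, and C6 carries O2. In the product, C8 keeps its chlorine and its hydrogen, while the bromine stays on a carbon outside the ring, double-bonded to C6. Two bonds form, C8-C6 and C9-O2, and the product's ring has four atoms: C9, C8, C6 and O2. C8-C9 drops to a single bond, and C6-O2 drops to a single bond as well.

As drawn, from left to right, this step is a [2+2] cycloaddition of two ketenes to a 4-alkylidene beta-lactone (the diketene type).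

As someone deciding whether to try this, I have three questions. How high is the barrier for bringing these two molecules together? How much energy separates the two sides once the ring is closed? And how far do those answers depend on the level chosen? The saddle point and the minima on both sides were optimised at B3LYP-D3(BJ)/def2-SVP, and each other level here is a single point on those structures.

To begin, what follows is electronic energy at B3LYP-D3(BJ)/def2-SVP in the gas phase wherever nothing else is named, with each barrier counted from the separated molecules. The step has a barrier in electronic energy above the separated molecules at B3LYP-D3(BJ)/def2-SVP in the gas phase that comes to 11.7 kcal/mol. Between the two sides, the calculation gives a reaction energy in electronic energy between the separate, relaxed molecules of the two sides at B3LYP-D3(BJ)/def2-SVP in the gas phase that comes to -35.3 kcal/mol.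

Now to the first of the other levels. The step now shows a barrier in electronic energy above the separated molecules at B3LYP/6-31G(d)//B3LYP-D3(BJ)/def2-SVP in the gas phase that comes to 15.5 kcal/mol. Its overall balance is a reaction energy in electronic energy between the separate, relaxed molecules of the two sides at B3LYP/6-31G(d)//B3LYP-D3(BJ)/def2-SVP in the gas phase that comes to -33.4 kcal/mol. How far apart are these two barriers? In electronic energy in the gas phase, the change from B3LYP-D3(BJ)/def2-SVP to B3LYP/6-31G(d)//B3LYP-D3(BJ)/def2-SVP raises the barrier, counted from the separated molecules, by 3.8 kcal/mol.

One level remains. For the same step, the calculation arrives at a barrier in electronic energy above the separated molecules at PBE0-D3(BJ)/def2-SVP//B3LYP-D3(BJ)/def2-SVP in the gas phase that comes to 9.4 kcal/mol. The overall balance comes out as a reaction energy in electronic energy between the separate, relaxed molecules of the two sides at PBE0-D3(BJ)/def2-SVP//B3LYP-D3(BJ)/def2-SVP in the gas phase that comes to -42.9 kcal/mol. And how far does this barrier sit from the starting one? In electronic energy in the gas phase, the change from B3LYP-D3(BJ)/def2-SVP to PBE0-D3(BJ)/def2-SVP//B3LYP-D3(BJ)/def2-SVP lowers the barrier, counted from the separated molecules, by 2.2 kcal/mol.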